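`O=[C:5]=[C:2](Cl)Cl.CC[C:6]#[C:8]C1CCC1`

What does swapping the cyclobutyl group for a difluoromethyl group on the triple bond do to this ring closure?

Start with what stays the same. Both reactions use the same partner, `O=[C:5]=[C:2](Cl)Cl`, in which C5 carries the oxygen and is double-bonded to C2, and C2 carries the two chlorines. Both triple bonds, C6 to C8, have an ethyl group on C6. The two reactions are drawn as `O=[C:5]=[C:2](Cl)Cl.CC[C:6]#[C:8]C1CCC1>>CC[C:6]1=[C:8](C2CCC2)[C:5](=O)[C:2]1(Cl)Cl` and `O=[C:5]=[C:2](Cl)Cl.CC[C:6]#[C:8]C(F)F>>CC[C:6]1=[C:8](C(F)F)[C:5](=O)[C:2]1(Cl)Cl`. In each drawing two bonds form, C2-C6 and C5-C8. C2-C5 drops to a single bond, and the triple bond C8-C6 becomes the double bond of the new ring. That new ring has four members in both products.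

The one difference is the group on C8, cyclobutyl in one member and difluoromethyl in the other. C8 gains a bond in this reaction, so the change sits directly on a reacting atom. C6, the atom on the other side of the triple bond, is one atom away from the changed group.

That leaves several open questions. How high is the barrier in each member? What happens to each new bond at the transition state? Where does the step end?

For the energies, unless the sentence names something else, read every energy as electronic energy at ωB97M-V/def2-TZVP on geometries from B3LYP-D3(BJ)/def2-SVP in the gas phase and every barrier as measured from the complex of the two partners. In the calculation, from the cyclobutyl member to the difluoromethyl member the barrier in electronic energy above the complex of the two partners at ωB97M-V/def2-TZVP//B3LYP-D3(BJ)/def2-SVP in the gas phase goes up by 2.5 kcal/mol, from 15.5 kcal/mol to 18.0 kcal/mol.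

Now look at the two transition states, one bond at a time. The changed group stands on C8. The bond to ask about now is the one that forms at that atom, C5-C8. In the optimised structures, C5-C8 at the transition state of the difluoromethyl member, 1.87 Å, is longer than that bond at the transition state of the cyclobutyl member, 1.69 Å.

Length is one measure, and bond order is another. Here the bond orders are of Wiberg's kind, in the IAO basis, at B3LYP-D3(BJ)/def2-SVP. On that scale, the share of its change in bond order that C5-C8 has made at the transition state of the difluoromethyl member, 41%, is smaller than that at the transition state of the cyclobutyl member, 58%.

Then comes the other new bond, C2-C6, which joins the carbon with the two chlorines to the carbon with the ethyl group. The computed geometries have C2-C6 at the transition state of the difluoromethyl member, 2.91 Å, is longer than that bond at the transition state of the cyclobutyl member, 2.75 Å. For its bond order, the share of its change in bond order that C2-C6 has made at the transition state of the cyclobutyl member, 13%, and that at the transition state of the difluoromethyl member, 8%, are about the same.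

Within each member, which of the two new bonds has come further? For the first pair of bonds, C5-C8 is further along than C2-C6 at the transition state of the cyclobutyl member, and for the second, at the transition state of the difluoromethyl member, C5-C8 is further along than C2-C6.

Where do these saddle points stand on the path? The transition state is early in both members.

Now the far end of the path, the four-membered ring ketones. Here the reaction energy in electronic energy between the minima at the two ends of the path at ωB97M-V/def2-TZVP//B3LYP-D3(BJ)/def2-SVP in the gas phase for the cyclobutyl member, -53.2 kcal/mol, and that for the difluoromethyl member, -52.6 kcal/mol, are about the same.

Does the barrier go along with the C5-C8 distance at the transition state?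

In this pair the lower barrier in electronic energy above the complex of the two partners at ωB97M-V/def2-TZVP//B3LYP-D3(BJ)/def2-SVP in the gas phase goes with the shorter C5-C8 distance at the transition state.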